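What sits on the reacting atoms as drawn? In `C[C:9](=[O:8])[O:7][C@:3](C)(c1ccc([N+](=O)[O-])cc1)[CH3:2]` the carbon C3 carries the acetate oxygen O7, a methyl group, the carbon C2 with its hydrogen H2, and an aryl ring. O7 is joined to the carbonyl carbon C9, whose oxygen is O8. The step as drawn is `C[C:9](=[O:8])[O:7][C@:3](C)(c1ccc([N+](=O)[O-])cc1)[CH3:2]>>C[C:9]([OH:8])=[O:7].C[C:3](c1ccc([N+](=O)[O-])cc1)=[CH2:2]`. Which bonds have to change? H2-O8 forms, while H2-C2 and C3-O7 break. At the transition state the reacting atoms form a ring of six atoms: C2, H2, O8, C9, O7 and C3.

The second member is the phenyl member, `C[C:9](=[O:8])[O:7][C@:3](C)(c1ccccc1)[CH3:2]`. What separates the two? One group. The aryl ring stands on C3, a reacting atom. The nitro group of the 4-nitrophenyl member stands at the para position of that ring, on no reacting atom and next to none.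

What should such a remote group do to the barrier? The forecaster reasoned that C3 would carry a partial positive charge at the saddle point. It reasoned that the phenyl ring would spread that charge. The forecaster expected the nitro group to oppose this spreading by pulling electron density out of the ring. The forecaster expected the phenyl member to have the lower barrier, and it guessed a definite size for the gap.

Unless something else is named, barriers are counted from the reactant at its lowest located minimum and given in electronic energy, in the gas phase, at ωB97M-V/def2-TZVP//B3LYP-D3(BJ)/def2-SVP. On the order of the two members: the blind forecast that the phenyl member would have the lower barrier holds: the barrier in electronic energy above the reactant at its lowest located minimum at ωB97M-V/def2-TZVP//B3LYP-D3(BJ)/def2-SVP in the gas phase for the 4-nitrophenyl member, 46.0 kcal/mol, is higher than that for the phenyl member, 44.3 kcal/mol. The blind forecast of 2.0 kcal/mol for the gap by which the phenyl member would lie below the other, both barriers taken in electronic energy above the reactant at its lowest located minimum at ωB97M-V/def2-TZVP//B3LYP-D3(BJ)/def2-SVP in the gas phase, came out 0.3 kcal/mol too large, which counts as a hit. Stated as one difference, the barrier in electronic energy above the reactant at its lowest located minimum at ωB97M-V/def2-TZVP//B3LYP-D3(BJ)/def2-SVP in the gas phase of the 4-nitrophenyl member lies 1.7 kcal/mol above that of the phenyl member.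

A difference in barrier says nothing yet about the bonds, and those have to be looked at one at a time. By bond order is meant the Wiberg bond order in the IAO basis, by charge the IAO charge, at B3LYP-D3(BJ)/def2-SVP. The ring stands on C3, and the bond to ask about is C3-O7. Where does it stand against H2-C2 and H2-O8? C3-O7 is further along than H2-C2 at the transition state of the 4-nitrophenyl member, and at the transition state of the 4-nitrophenyl member, H2-O8 is less advanced than C3-O7. Turning to the phenyl member, C3-O7 is further along than H2-C2 at the transition state of the phenyl member, and at the transition state of the phenyl member, H2-O8 is less advanced than C3-O7.

Where on the path do the two saddle points lie? The transition state is central in both members. Do the members part in how far each bond has come, or in the charges on the reacting atoms? The two members are about the same in the share of its change in bond order that H2-O8 has made, the share of its change in bond order that H2-C2 has made, the share of its change in bond order that C3-O7 has made, the charge on H2, the charge on C2, the charge on C3, the charge on O7 and the charge on O8, all at the transition state.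

Where does the step end? The reaction energy in electronic energy between the separate, relaxed molecules of the two sides at ωB97M-V/def2-TZVP//B3LYP-D3(BJ)/def2-SVP in the gas phase for the phenyl member, 16.4 kcal/mol, and that for the 4-nitrophenyl member, 16.6 kcal/mol, are about the same.

One doubt remains: how does the gap look at the level of the geometries? The barrier in electronic energy above the reactant at its lowest located minimum at B3LYP-D3(BJ)/def2-SVP in the gas phase for the phenyl member, 37.9 kcal/mol, is lower than that for the 4-nitrophenyl member, 39.6 kcal/mol.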